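The question is how the step `COC(=O)[C@:9]12C[C@](C)(SC)[C@H:8]([CH:5]=[N:3]1)[N:4]=[N:1]2>>COC(=O)[C:9]1=[N:3][CH:5]=[CH:8][C@@](C)(SC)C1.[N:4]#[N:1]` runs and how high its barrier is.

C9 carries the ester group, a ring methylene carbon, N3 and N1. C8 carries one hydrogen, C5, N4 and the ring carbon that bears the methyl and methylthio groups. That ring carbon is also joined to the methylene carbon on C9. N1 and N4 form a double-bonded bridge between C9 and C8, while C5 and N3 form a double-bonded bridge of their own. As drawn, C9-N1 and N4-C8 break, N1-N4 rises to a triple bond, and N1 and N4 leave as dinitrogen. In the ring that remains, C9-N3 rises to a double bond, C8-C5 rises to a double bond, and C5-N3 drops to a single bond.

The step drawn here, read from left to right, is a retro-Diels-Alder loss of dinitrogen from the bicyclic adduct of an azine and an alkene.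

From these structures the forecaster reasoned that both carbon-nitrogen bonds would lengthen unevenly in a single transition state, with one stage and no discrete intermediate. C9-N1 should stretch first because the carbonyl group and the lone pair on N3 would stabilise a developing centre at C9. C8 should offer less stabilisation, so N4-C8 would follow within the same stage. The formation of dinitrogen should pull the transition state toward the reactant side, while the leading bond would stretch quite far, and the forecaster concluded that the transition state would be central. The forecaster reasoned that opening the bicycle would need a push and that conjugation with the ester and the imine should ease it somewhat.

Now for the path itself. Energies are given in electronic energy at B3LYP-D3(BJ)/def2-SVP in the gas phase, unless something else is named, and a barrier is counted from the minimum at the reactant end of the path. Bond orders are Wiberg bond orders in the IAO basis.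

The bonds to watch are C9-N1 and N4-C8: at 3% of the stretch of the path in which the bonds change the electronic energy at B3LYP-D3(BJ)/def2-SVP in the gas phase is 1.2 kcal/mol above the minimum at the reactant end of the path, with C9-N1 at 1.62 Å (bond order 0.82), N4-C8 at 1.57 Å (0.87).

Where does the transition state lie? The transition state lies at 23% of the stretch of the path in which the bonds change. The blind forecast that the transition state would be central does not hold: judged by how far the bond changes have come at the transition state, 34% on average (under 40% early, over 60% late), the transition state is early; the per cent of the stretch says where it lies on the way, which is another measure.

How high is the barrier? The calculation gives a barrier of 8.3 kcal/mol in electronic energy above the minimum at the reactant end of the path at ωB97M-V/def2-TZVP//B3LYP-D3(BJ)/def2-SVP in the gas phase. The path itself shows a barrier of 4.6 kcal/mol in electronic energy above the minimum at the reactant end of the path at B3LYP-D3(BJ)/def2-SVP in the gas phase. The blind forecast of 30.0 kcal/mol for the barrier in electronic energy above the minimum at the reactant end of the path at B3LYP-D3(BJ)/def2-SVP in the gas phase was 25.4 kcal/mol too high.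

The blind forecast that the path would run in one stage holds: the path has a single stage.

On the two breaking bonds, C9-N1 reaches half of its change at 31% of the stretch of the path in which the bonds change, and N4-C8 reaches half of its change at 34% of that stretch. As for their sequence, the blind forecast that C9-N1 would change before N4-C8 along the path stays open: the calculation does not settle it.

Back on the path, C9-N1 and N4-C8 are read once more: at 98% of the stretch of the path in which the bonds change the electronic energy at B3LYP-D3(BJ)/def2-SVP in the gas phase is 26.4 kcal/mol below the minimum at the reactant end of the path, with C9-N1 at 2.51 Å (bond order 0.05), N4-C8 at 2.51 Å (0.05).

At 98% of that stretch the path is not yet at its end: the energy there lies 15.6 kcal/mol above the minimum at the product end of the path. The step has a -42.0 kcal/mol reaction energy in electronic energy between the minima at the two ends of the path at B3LYP-D3(BJ)/def2-SVP in the gas phase.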